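Notes to self, reading the drawing: `FC(F)[C:4]#[N+:5][N-:9][C:10]1=[C:3]([CH3:6])CCC1>>FC(F)/[CH:4]=[N:5]/[N:9]=[C:10]1/CCC[C:3]1=[CH2:6]`. C4 bears the difluoromethyl group, and its neighbour N5 carries the formal positive charge. N9, with the formal negative charge, is joined to C10, a carbon of the five-membered ring. C10 is double-bonded to C3 in that ring, and C3 bears the methyl carbon C6, which carries H6. The step drawn here, read from left to right, is a [1,6] shift of hydrogen from a methyl group, cis to the dipole on the far carbon of the vinyl group, to the nitrile carbon of an N-vinyl nitrile imine, giving an azine. This shift is one of two rival steps of this nitrile imine, and this calculation does not show it to beat the other, ring closure to a 4H-pyrazole.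

Now the bookkeeping. H6-C6 breaks and H6-C4 forms. C6-C3 rises to a double bond, C3-C10 drops to a single bond, C10-N9 rises to a double bond, and C4-N5 drops from a triple to a double bond. N9-N5 is drawn single on both sides.

Open questions: how long are the two bonds to H6 at the saddle point? How far has each come? Where between the two ends does the saddle point lie? What charge does H6 carry across?

The optimised saddle point has 1.37 Å for H6-C4 and 1.35 Å for H6-C6 at the transition state. For how far each has come, the charges are IAO charges and the bond orders are of Wiberg's kind, in the IAO basis, at B3LYP-D3(BJ)/def2-SVP. H6-C6 has covered 49% of the way to its product bond order at the transition state, and H6-C4 has covered 47% of the way to its product bond order. Put side by side, at the transition state, H6-C6 and H6-C4 are about equally far along. On the position, the saddle point is central, and along the path the bonds change in one stage.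

What about the bonds of the chain between C6 and N5? The same structure has a C6-C3 bond order of 1.28 at the transition state and a C10-N9 bond order of 1.30. The remaining pair comes in at a C3-C10 bond order of 1.46 and an N9-N5 bond order of 1.39.

For the migrating atom, the calculation has 0.14 e on H6 at the reactant end of the path and 0.13 e on H6 at the transition state.

How high is the climb? Energies are given in electronic energy at ωB97M-V/def2-TZVP//B3LYP-D3(BJ)/def2-SVP in the gas phase and a barrier is counted from the minimum at the reactant end of the path, unless something else is named. The step needs a barrier of 24.6 kcal/mol at ωB97M-V/def2-TZVP//B3LYP-D3(BJ)/def2-SVP in the gas phase, in electronic energy, above the minimum at the reactant end of the path.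

And where does it end? The two minima are related by a -31.7 kcal/mol reaction energy at ωB97M-V/def2-TZVP//B3LYP-D3(BJ)/def2-SVP in the gas phase, in electronic energy, between the minima at the two ends of the path.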